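The tert-butyl member: `CC(C)(C)C1([S@@H+:2][SiH2-:1])CC1>>CC(C)(C)C1([S:2][SiH3:1])CC1`

The cyclobutyl member: `C1CC(C2([S@H+:2][SiH2-:1])CC2)C1>>C1CC(C2([S:2][SiH3:1])CC2)C1`

The two reactions drawn here belong to one class: read from left to right, each is a shift of a hydrogen from sulfur to silicon in the Lewis adduct of a silylene with a single thiol molecule, the second half of the insertion into the S-H bond, computed in the gas phase.

The one change in constitution between the two structures is the group on the cyclopropane ring: a tert-butyl group in the tert-butyl member, a cyclobutyl group in the cyclobutyl member. Everything else is drawn alike, except that the reactants show opposite configurations at sulfur, which has no effect on the energies. Each reactant is a cyclopropane in which one ring carbon carries two substituents, that group and the sulfur S2. S2 bears the hydrogen H2 and a formal positive charge, and it is bonded to the silicon Si1, which bears two other hydrogens and a formal negative charge. In both reactions the S2-H2 bond breaks and the Si1-H2 bond forms, while Si1 and S2 stay bonded. The changed group sits on the ring carbon next to S2, and none of its own bonds forms or breaks. In both products S2 carries neither hydrogen nor charge, and Si1 carries three hydrogens.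

Both media use one set of geometries, optimised in the gas phase; either member's barrier starts from the reactant at its lowest located minimum; the numbers compared are electronic energies at B3LYP-D3(BJ)/def2-SVP; a gap is called only where it is larger than 1.0 kcal/mol.

The tert-butyl member's barrier stands at 17.5 kcal/mol and the cyclobutyl member's at 15.9 kcal/mol in the gas phase; the gap is 1.6 kcal/mol, and the lower barrier is the cyclobutyl member's.

In a conductor-like polarizable continuum model of toluene one finds a barrier of 19.4 kcal/mol for the tert-butyl member and of 18.2 kcal/mol for the cyclobutyl member; the gap is 1.2 kcal/mol, and the lower barrier is the cyclobutyl member's.

With the change of medium the tert-butyl member's barrier moves by +1.9 kcal/mol and the cyclobutyl member's by +2.3 kcal/mol: the gap (the cyclobutyl member's barrier less the tert-butyl member's) goes from -1.6 kcal/mol to -1.2 kcal/mol and so moves by 0.4 kcal/mol.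

Among 123 counted pairs that 117 reactions of the class form, the sizes of the moves have these medians: 2.1 kcal/mol for a barrier, 0.2 kcal/mol for a gap; for eight of ten gaps the move is 0.4 kcal/mol or less; of the 50 pairs with a called gap in the gas phase the order is the same in the conductor-like model of toluene for 43, the other way round for none and too close to call for 7; this pair is among those counted.

Where a further pair of the class comes in, carry the gap over from the gas phase to the conductor-like model of toluene unchanged and allow 0.4 kcal/mol, which covers eight cases of ten; against a gap's 0.2 kcal/mol, a barrier's own median move is 2.1 kcal/mol: twice as much or more; the 0.4 kcal/mol comes from the spread of the gaps' moves and says nothing of the error of the continuum model.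

This pair's own move of the gap, 0.4 kcal/mol, lies within the 0.4 kcal/mol that covers eight cases of ten; the pair's order holds: the cyclobutyl member has the lower barrier in the gas phase and in the conductor-like model of toluene.

How often such an estimate holds was counted on some computed cases of the class; for further cases it may hold less often.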